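Student: How high is the barrier for this step, where a hydrogen moves and a carbon-carbon bond forms, and what number does each level of theory give?

Tutor: Let us start from the drawing, `C[CH:4]=[CH2:5].C=[C:8]=[C:6](N)[CH2:3]N>>C=[C:8](/[C:6](N)=[CH:3]\N)[CH:4](C)[CH3:5]`. In `[CH2:5]=[CH:4]C`, a methyl group sits on C4, and C5 is the methylene end of the double bond. In `C=[C:8]=[C:6](N)[CH2:3]N`, an amino group sits on C6, a second amino group sits on C3, and C8 carries a terminal methylene group. C3 also bears H3, the hydrogen that moves. Two bonds form, C5-H3 and C4-C8, and C3-H3 breaks. C6-C3 rises to a double bond. C6-C8 drops to a single bond, and C4-C5 drops to a single bond. At the saddle point, the reacting atoms form a ring of six atoms.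

The saddle point and the minima on both sides were optimised at B3LYP-D3(BJ)/def2-SVP; B3LYP/def2-SVP and M06-2X/def2-TZVP are single points on those geometries. Two questions stand open. How high is the barrier at the geometry's own level? And what do the other two levels give for the same structures?

Barriers are counted from the separated molecules; unless something else is named they are given in electronic energy, in the gas phase, at B3LYP-D3(BJ)/def2-SVP. For this step, the calculation finds a barrier in electronic energy above the separated molecules at B3LYP-D3(BJ)/def2-SVP in the gas phase that comes to 26.3 kcal/mol. The first single point brings a barrier in electronic energy above the separated molecules at B3LYP/def2-SVP//B3LYP-D3(BJ)/def2-SVP in the gas phase that comes to 35.2 kcal/mol. The second single point brings a barrier in electronic energy above the separated molecules at M06-2X/def2-TZVP//B3LYP-D3(BJ)/def2-SVP in the gas phase that comes to 33.9 kcal/mol.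

Now the shifts against the geometry's own level, in the same order. At B3LYP-D3(BJ)/def2-SVP, in electronic energy, the D3(BJ) dispersion term lowers the barrier, counted from the separated molecules, by 9.0 kcal/mol. For the second single point, set against B3LYP-D3(BJ)/def2-SVP, M06-2X/def2-TZVP//B3LYP-D3(BJ)/def2-SVP raises the barrier, counted from the separated molecules, by 7.7 kcal/mol, both in electronic energy in the gas phase.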